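`Br/[CH:6]=[CH:1]/[CH:7]=[CH2:8].O=C1CC[CH:3]=[C:4]1Br`

Let us start with the bonds: C8-C3 forms and C6-C4 forms, and these two new bonds join the diene `[CH2:8]=[CH:7]/[CH:1]=[CH:6]/Br` to the bromo enone `O=C1CC[CH:3]=[C:4]1Br`. Around them the drawn double bonds shift. C8-C7 drops to a single bond, C1-C6 drops to a single bond, C3-C4 drops to a single bond, and C7-C1 rises to a double bond. With labels the whole step is `Br/[CH:6]=[CH:1]/[CH:7]=[CH2:8].O=C1CC[CH:3]=[C:4]1Br>>O=C1CC[C@@H:3]2[CH2:8][CH:7]=[CH:1][C@H:6](Br)[C@:4]12Br`.

We read the substituents off the drawing. C6 carries a bromine, C4 carries the other bromine and sits next to the carbonyl carbon of the five-membered ring. C8 is the methylene end of the diene. In the product `O=C1CC[C@@H]2CC=C[C@H](Br)[C@]12Br` the two bromine-bearing carbons are neighbours.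

At the saddle point the reacting atoms form a ring of six atoms, and the approach is endo. We located that saddle point, and the minima on both sides, at B3LYP-D3(BJ)/def2-SVP in the gas phase.

Now our questions. How high is the barrier at the geometry's own level? What does each other level give as a single point on those same structures? How large is each shift?

Before any energy goes on the board, the convention: barriers are counted from the separated molecules; unless something else is named they are given in electronic energy, in the gas phase, at B3LYP-D3(BJ)/def2-SVP.

For the climb from the two reactants we write that on the geometries optimised at B3LYP-D3(BJ)/def2-SVP, the saddle point's and those of the minima on both sides, the barrier in electronic energy above the separated molecules in the gas phase comes to 10.7 kcal/mol at B3LYP-D3(BJ)/def2-SVP, 11.2 kcal/mol at B3LYP-D3(BJ)/6-31G(d), 15.0 kcal/mol at M06-2X/6-31G(d), 18.2 kcal/mol at M06-2X/def2-TZVP, 12.7 kcal/mol at PBE0-D3(BJ)/def2-TZVP and 19.9 kcal/mol at ωB97X-D/def2-TZVP.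

Next we take the shifts, level by level, in that same order. With the other basis set, set against B3LYP-D3(BJ)/def2-SVP, B3LYP-D3(BJ)/6-31G(d)//B3LYP-D3(BJ)/def2-SVP moves the barrier, counted from the separated molecules, by 0.5 kcal/mol, which counts as about the same, both in electronic energy in the gas phase. Turning to the next name on the board, set against B3LYP-D3(BJ)/def2-SVP, M06-2X/6-31G(d)//B3LYP-D3(BJ)/def2-SVP raises the barrier, counted from the separated molecules, by 4.3 kcal/mol, both in electronic energy in the gas phase. Then, set against B3LYP-D3(BJ)/def2-SVP, M06-2X/def2-TZVP//B3LYP-D3(BJ)/def2-SVP raises the barrier, counted from the separated molecules, by 7.5 kcal/mol, both in electronic energy in the gas phase. We move on: set against B3LYP-D3(BJ)/def2-SVP, PBE0-D3(BJ)/def2-TZVP//B3LYP-D3(BJ)/def2-SVP raises the barrier, counted from the separated molecules, by 2.1 kcal/mol, both in electronic energy in the gas phase. And to close our list, set against B3LYP-D3(BJ)/def2-SVP, ωB97X-D/def2-TZVP//B3LYP-D3(BJ)/def2-SVP raises the barrier, counted from the separated molecules, by 9.2 kcal/mol, both in electronic energy in the gas phase.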